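The forecaster in this case could see the structures, the two bonds that break, the level, the medium and what was asked; it could see no number of the calculation, neither an energy nor a length nor a charge. The reaction as drawn is `COC(=O)[C@:5]12[C@@H](c3nccs3)C[C@H:9]([CH:3]=[CH:4]1)[O:1][C:8]2=O>>COC(=O)[C:5]1=[CH:4][CH:3]=[CH:9]C[C@@H]1c1nccs1.O=[C:8]=[O:1]`. The step drawn here, read from left to right, is a retro-Diels-Alder loss of carbon dioxide from the bicyclic adduct of a 2-pyrone and an alkene.

Read from the drawing, the reactant is a six-membered carbocycle spanned by a lactone bridge. C5 is a quaternary carbon: it carries the ester group and is bonded to C8, to C4 and to the ring carbon that bears the thiazolyl group. C9 carries the lactone oxygen O1 and is bonded to C3 and to the ring methylene. O1 is joined to C8, which also carries the lactone carbonyl oxygen, and C3 and C4 share the one double bond of the ring. C5-C8 and C9-O1 are the two bonds that break. C8 departs with its two oxygens as carbon dioxide, so O1-C8 rises to a double bond. In the remaining six-membered ring, C5-C4 rises to a double bond, C3-C9 rises to a double bond and C4-C3 drops to a single bond, so a conjugated diene with the ester on C5 is left.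

Three questions stand open from the drawing alone: how high the barrier is, how long the two breaking bonds are at the transition state, and where that point lies between reactant and product. The forecaster reasoned that a conjugated diene as product would give only a moderate driving force. It expected some relief in the barrier from the gain in entropy on releasing a small gas. Both breaking bonds should be stretched beyond their normal lengths and should stop short of being severed. The forecaster expected the carbon-oxygen bond to be the longer of the two. The forecaster concluded that the transition state would lie roughly midway between reactant and product.

The energy comes up for comparison next. Unless something else is named, an energy here is a free energy (harmonic, 1 M) at ωB97M-V/def2-TZVP on geometries from B3LYP-D3(BJ)/def2-SVP in the gas phase, and a barrier is counted from the reactant at its lowest located minimum. The step as a whole comes out at a -23.0 kcal/mol reaction energy in free energy (harmonic, 1 M) between the separate, relaxed molecules of the two sides at ωB97M-V/def2-TZVP//B3LYP-D3(BJ)/def2-SVP in the gas phase. Reaching the transition state takes a barrier in free energy (harmonic, 1 M) above the reactant at its lowest located minimum at ωB97M-V/def2-TZVP//B3LYP-D3(BJ)/def2-SVP in the gas phase that comes to 33.7 kcal/mol. The blind forecast of 31.0 kcal/mol for the barrier in free energy (harmonic, 1 M) above the reactant at its lowest located minimum at ωB97M-V/def2-TZVP//B3LYP-D3(BJ)/def2-SVP in the gas phase lies 2.7 kcal/mol under the calculated value.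

Next comes the saddle point itself. The path runs in one stage, and the transition state carries a single imaginary frequency of 597i cm-1. The calculated path is s-trans: the non-reacting carbonyl group on C5 has its oxygen on the side of its bond to C5 away from the forming double bond C5-C4. C5-C8 makes up 67% of the stretching of the two breaking bonds in the imaginary mode, while C9-O1 makes up 33% of the stretching of the two breaking bonds in the imaginary mode.

Distances are taken bond by bond. The optimised structures have C5-C8 measuring 1.55 Å at the reactant end of the path and C5-C8 measuring 1.88 Å at the transition state. The forecast of 2.10 Å for C5-C8 is 0.22 Å longer than the calculated value. On the carbon-oxygen side, the corresponding pair is C9-O1 measuring 1.45 Å at the reactant end of the path and C9-O1 measuring 2.07 Å at the transition state. The forecast of 2.20 Å for C9-O1 is 0.13 Å longer than the calculated value and counts as a hit.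

The electronic description comes in here, and charges are IAO charges and bond orders are Wiberg bond orders in the IAO basis, at B3LYP-D3(BJ)/def2-SVP. The path connects O1 with a charge of -0.33 e at the reactant end of the path with O1 with a charge of -0.41 e at the transition state. For the lactone carbonyl carbon it connects C8 with a charge of 0.52 e at the reactant end of the path with C8 with a charge of 0.55 e at the transition state. The ring end of the carbon-carbon bond has C5 with a charge of -0.08 e at the reactant end of the path beside C5 with a charge of -0.10 e at the transition state. The ring end of the carbon-oxygen bond has C9 with a charge of 0.08 e at the reactant end of the path beside C9 with a charge of 0.08 e at the transition state.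

The remaining question is where the saddle point lies between the two ends. Within the ring, the calculation has a bond order of 1.24 for C5-C4, a bond order of 1.37 for C3-C9 and a bond order of 1.50 for C4-C3. The departing fragment shows a bond order of 1.51 for O1-C8. The bond order of C9-O1 at the transition state, 0.32, is smaller than that of C5-C8, 0.51. C5-C8 stands at 43% of its change in bond order at the transition state, and C9-O1 stands at 64% of its change in bond order. C9-O1 is further along than C5-C8 at the transition state. The two breaking bonds have made 54% of their change in bond order on average at the transition state. The blind forecast that the transition state would be central holds: the saddle point is central.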